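Let us put the step on the board: `n1[c:4](-c2ncccn2)[cH:1]n(c1Cn1c(=O)n(c2ccncc12)C1CC1)CCCCO.[CH3:9]>>n1cccnc1[C:4]1N=C(N([C@@H:1]1[CH3:9])CCCCO)Cn1c(=O)n(C2CC2)c2ccncc21`. We look at C1 and its neighbours. C1 carries one hydrogen and is bonded to C4 and to a ring nitrogen, and that nitrogen bears a four-carbon chain ending in a hydroxyl group. C4 carries a pyrimidine ring and is bonded to the other ring nitrogen. The carbon between those two nitrogens holds a methylene link to a fused bicyclic unit with a carbonyl group. C9 is the carbon of the methyl radical. In kind, the step is an addition of a small carbon radical to a ring carbon of a five-membered aromatic ring.

Comparing the two sides of the drawing, C1-C9 forms and C4-C1 turns into a single bond. In the product, C1 carries the methyl group and its hydrogen, and C4 carries the unpaired electron. That gives us two questions for the board. How long is C1-C9 in the transition structure? And how much has C4-C1 changed there?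

On the substrate side we note C4-C1 at 1.37 Å in the path's first minimum. Moving to the saddle point, we read C1-C9 at 2.26 Å at the saddle point, alongside C4-C1 at 1.40 Å at the saddle. We set beside these C1-C9 at 1.53 Å at the product end and C4-C1 at 1.51 Å at the path's end.

Now we can ask how high the climb is. Before we answer, a word on the energies: the scale is gas-phase free energy (low modes after Grimme, 1 atm and 298 K), from the separate molecules. The neural network potential OrbMol v2 produced the geometries and energies. For this addition, the calculation finds a barrier of 16.6 kcal/mol. Where does the step finish? We write down a -13.9 kcal/mol reaction energy between the separated, relaxed molecules of both sides. The path was traced from one starting conformer. The potential mimics ωB97M-V in def2-TZVPD. To agree with DFT on similar steps, the energy of the separated reactants was raised by four tenths of a kcal/mol.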